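I start with what is drawn. The reactant is `Fc1ccc([C:8]([S:6][CH2:3][CH:9]=[CH2:1])=[CH2:7])cc1`. Sulfur S6 sits in the middle of it. On one side S6 is bonded to C8, and C8 carries the fluorophenyl ring and a double bond to the methylene end C7. On the other side S6 is bonded to the methylene carbon C3, which continues through C9 to the terminal methylene C1. That is an allyl group on sulfur and a vinyl group on sulfur, both in one molecule.

Now the product, `Fc1ccc([C:8](=[S:6])[CH2:7][CH2:1][CH:9]=[CH2:3])cc1`. I compare atom by atom. C7-C1 forms. S6-C3 breaks. C8-S6 rises to a double bond, and C3-C9 rises to a double bond as well. C7-C8 drops to a single bond. C9-C1 drops to a single bond. The fluorophenyl ring stays on C8 throughout and the fluorine stays where it is.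

I count the reacting atoms: C1, C9, C3, S6, C8, C7. In the calculation they form a ring of six atoms at the transition state, in a chair shape.

My questions are these. Where on the path does the transition state lie? How high is it? How do the new bond and the breaking bond stand relative to each other at the top? Do the bonds change in one go or in separate phases?

I need conventions before any number. For the energies, energies are given in electronic energy at B3LYP-D3(BJ)/def2-SVP in the gas phase, unless something else is named, and a barrier is counted from the minimum at the reactant end of the path. For the bonds, the bond orders are of Wiberg's kind, in the IAO basis.

I walk the path from the reactant end. I watch two distances, the gap between the two methylene ends and the bond from sulfur to the allyl carbon. The computed path shows that at 27% of the stretch of the path in which the bonds change the electronic energy at B3LYP-D3(BJ)/def2-SVP in the gas phase is 14.2 kcal/mol above the minimum at the reactant end of the path, with C7-C1 at 2.38 Å (bond order 0.17), S6-C3 at 2.08 Å (0.76).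

Next I want the top itself. According to the calculation, the transition state comes at 47% of the stretch of the path in which the bonds change. By another reading, judged by how far the bond changes have come, the transition state is central. For the two key bonds, at the transition state, S6-C3 and C7-C1 are about equally far along.

How high is that top? The path has a barrier in electronic energy above the minimum at the reactant end of the path at B3LYP-D3(BJ)/def2-SVP in the gas phase that comes to 19.0 kcal/mol. A second level on the same geometry yields a barrier in electronic energy above the minimum at the reactant end of the path at ωB97M-V/def2-TZVP//B3LYP-D3(BJ)/def2-SVP in the gas phase that comes to 25.8 kcal/mol.

Now the question of phases. Over the whole stretch, along the path the bonds change in one stage.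

I finish with a look just past the top, again at the two methylene ends and at the sulfur's bond to the allyl carbon, where at 50% of the stretch of the path in which the bonds change the electronic energy at B3LYP-D3(BJ)/def2-SVP in the gas phase is 18.8 kcal/mol above the minimum at the reactant end of the path, with C7-C1 at 2.06 Å (bond order 0.50), S6-C3 at 2.32 Å (0.45).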